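The forecaster thought at once of a closed cycle of atoms when the two structures stood side by side. The reaction as drawn is `CC(C)[C:5]([C:4](C)=[C:2](C)[CH3:3])=[O:8]>>CC(C)/[C:5](=[C:4](\C)[C:2](C)=[CH2:3])[OH:8]`. H3 starts on the methyl carbon C3 and ends on the carbonyl oxygen O8. H3-C3 breaks and H3-O8 forms. C3-C2 rises to a double bond, C4-C5 rises to a double bond, C2-C4 drops to a single bond and C5-O8 drops to a single bond. C2 and C4 each carry a methyl group on both sides of the arrow, and C5 carries an isopropyl group throughout.

As drawn, from left to right, this step is a [1,5] sigmatropic shift of hydrogen from a methyl group, cis to the carbonyl group, to the oxygen of an enone or enal, giving a dienol.

The forecaster pictured H3, C3, C2, C4, C5 and O8 moving as one cycle. It reasoned that the product would lie above the reactant in free energy because an enol should be less stable than its carbonyl partner. The forecaster inferred that such an uphill shift would have a late transition state. The hydrogen should then stand closer to oxygen than to carbon, and the carbon skeleton should already be largely rearranged toward the diene. The forecaster argued that a strong carbon-hydrogen bond would have to break on the way up. The carbonyl oxygen would meanwhile have to bend a lone pair toward the hydrogen in a tight cyclic geometry, and the four substituents on the alkene should add a further cost. The forecaster concluded that these costs would make up the barrier, and it guessed a figure for it. It also guessed a length for each of the two bonds to H3, and it reasoned that both lengths would go with a late position.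

The calculation can now be taken point by point. One convention covers the energies: unless something else is named, an energy here is a free energy (harmonic, 1 M) at ωB97M-V/def2-TZVP on geometries from B3LYP-D3(BJ)/def2-SVP in the gas phase and a barrier is counted from the minimum at the reactant end of the path. The saddle point linking the two ends has a single imaginary frequency of 1732i cm-1, and the path runs in one stage. For the balance between the two ends, the calculation gives a reaction energy of 10.9 kcal/mol at ωB97M-V/def2-TZVP//B3LYP-D3(BJ)/def2-SVP in the gas phase, in free energy (harmonic, 1 M), between the minima at the two ends of the path. The climb to the saddle point comes out as a 27.6 kcal/mol barrier at ωB97M-V/def2-TZVP//B3LYP-D3(BJ)/def2-SVP in the gas phase, in free energy (harmonic, 1 M), above the minimum at the reactant end of the path. The blind forecast of 43.0 kcal/mol for the barrier in free energy (harmonic, 1 M) above the minimum at the reactant end of the path at ωB97M-V/def2-TZVP//B3LYP-D3(BJ)/def2-SVP in the gas phase proved 15.4 kcal/mol too high.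

The geometry comes next, beginning with the bond that breaks. The optimised structures have H3-C3 measuring 1.10 Å at the reactant end of the path and H3-C3 measuring 1.38 Å at the transition state. On that distance, the forecast of 1.38 Å for H3-C3 proved exactly right, which counts as a hit. The oxygen side is read from the other end of the path, where the dienol has H3-O8 measuring 0.97 Å at the product end of the path, and the saddle point has H3-O8 measuring 1.24 Å at the transition state. The forecast of 1.25 Å for H3-O8 proved 0.01 Å too long, which counts as a hit.

Charges and bond orders describe the same structure in electronic terms. Here the charges are IAO charges and the bond orders are of Wiberg's kind, in the IAO basis, at B3LYP-D3(BJ)/def2-SVP. The moving hydrogen has 0.15 e on H3 at the reactant end of the path and 0.27 e on H3 at the transition state. The carbon it leaves has -0.39 e on C3 at the reactant end of the path and -0.46 e on C3 at the transition state. The oxygen that receives it has -0.42 e on O8 at the reactant end of the path and -0.44 e on O8 at the transition state.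

The two bonds to the hydrogen show a bond order of 0.42 for H3-O8 and a bond order of 0.43 for H3-C3. Along the carbon chain the saddle point has a bond order of 1.36 for C3-C2, a bond order of 1.36 for C4-C5 and a bond order of 1.35 for C2-C4. The bond to oxygen in the chain shows a bond order of 1.39 for C5-O8. The motion across the saddle point divides between the two bonds to the hydrogen: H3-O8 makes up 54% of the stretching of the two forming and breaking bonds in the imaginary mode, and H3-C3 makes up 46% of the stretching of the two forming and breaking bonds in the imaginary mode.

How far each bond has come is the remaining question. H3-O8 stands at 52% of its change in bond order at the transition state, and H3-C3 stands at 56% of its change in bond order. On average the two forming and breaking bonds stand at 54% of their change in bond order. As for the position of the saddle point on the path, the blind forecast that the transition state would be late does not hold: this is a central transition state.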